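`CO/[CH:8]=[CH:2]/[C:1](C)=[CH:3]\[CH3:9]`

C8 carries a methoxy group and stands in a double bond to C2. C9 is a methyl carbon on C3 and bears H9. C1, between C2 and C3, carries a methyl group of its own. The step as drawn is `CO/[CH:8]=[CH:2]/[C:1](C)=[CH:3]\[CH3:9]>>CO[CH2:8]/[CH:2]=[C:1](/C)[CH:3]=[CH2:9]`.

As drawn, from left to right, this step is a [1,5]-sigmatropic hydrogen shift.

Which bonds change? H9-C9 breaks and H9-C8 forms in the same step. C9-C3 rises to a double bond and C1-C2 rises to a double bond, while C3-C1 drops to a single bond and C2-C8 drops to a single bond.

Which way should the energy go? The forecaster reasoned that the oxygen lone pair of the reactant would be conjugated with the whole diene, and it expected that conjugation to vanish once the methoxy group stood on a saturated carbon. It thought that trading a trisubstituted alkene for a terminal methylene would also cost energy. The forecaster concluded that the product should lie above the reactant.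

How high should the saddle lie? The forecaster judged that a hydrogen shared between two carbons would make the saddle demanding. It thought that the methoxy group on C8 should help polarize the hydrogen slightly. It reasoned that the uphill reaction energy would push the saddle up, and it judged that the two effects would roughly cancel.

What, then, is the barrier? Energies are given in electronic energy at ωB97M-V/def2-TZVP//B3LYP-D3(BJ)/def2-SVP in the gas phase and a barrier is counted from the reactant at its lowest located minimum, unless something else is named. The saddle point presents a barrier of 43.2 kcal/mol at ωB97M-V/def2-TZVP//B3LYP-D3(BJ)/def2-SVP in the gas phase, in electronic energy, above the reactant at its lowest located minimum. The blind forecast of 36.0 kcal/mol for the barrier in electronic energy above the reactant at its lowest located minimum at ωB97M-V/def2-TZVP//B3LYP-D3(BJ)/def2-SVP in the gas phase turned out 7.2 kcal/mol too low.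

Which kind of energy is meant? Zero-point energy comes first, and the saddle point then shows a barrier of 39.9 kcal/mol at ωB97M-V/def2-TZVP//B3LYP-D3(BJ)/def2-SVP in the gas phase, in electronic energy with zero-point energy, above the reactant at its lowest located minimum. Enthalpy is the next kind, with a barrier of 39.4 kcal/mol at ωB97M-V/def2-TZVP//B3LYP-D3(BJ)/def2-SVP in the gas phase, in enthalpy, above the reactant at its lowest located minimum. The free energy of activation is the free energy of the saddle point minus that of the reactant, the quantity that enters a rate expression. The harmonic treatment gives a barrier of 40.6 kcal/mol at ωB97M-V/def2-TZVP//B3LYP-D3(BJ)/def2-SVP in the gas phase, in free energy (harmonic, 1 atm), above the reactant at its lowest located minimum. The treatment of the low modes gives a barrier of 40.5 kcal/mol at ωB97M-V/def2-TZVP//B3LYP-D3(BJ)/def2-SVP in the gas phase, in free energy (low modes after Grimme, 1 atm), above the reactant at its lowest located minimum. The standard state enters with a barrier of 40.6 kcal/mol at ωB97M-V/def2-TZVP//B3LYP-D3(BJ)/def2-SVP in the gas phase, in free energy (harmonic, 1 M), above the reactant at its lowest located minimum and a barrier of 40.5 kcal/mol at ωB97M-V/def2-TZVP//B3LYP-D3(BJ)/def2-SVP in the gas phase, in free energy (low modes after Grimme, 1 M), above the reactant at its lowest located minimum.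

From where is the count made? All of these start at the reactant's lowest minimum. The path has a starting point of its own, and from there the saddle point shows a barrier of 41.3 kcal/mol at ωB97M-V/def2-TZVP//B3LYP-D3(BJ)/def2-SVP in the gas phase, in electronic energy, above the minimum at the reactant end of the path.

Where does the step lead? The step shows a reaction energy of 7.2 kcal/mol at ωB97M-V/def2-TZVP//B3LYP-D3(BJ)/def2-SVP in the gas phase, in electronic energy, between the reactant and the product, each at its lowest located minimum. The blind forecast of 5.0 kcal/mol for the reaction energy in electronic energy between the reactant and the product, each at its lowest located minimum at ωB97M-V/def2-TZVP//B3LYP-D3(BJ)/def2-SVP in the gas phase turned out 2.2 kcal/mol too low. The path ends on a reaction energy of 7.0 kcal/mol at ωB97M-V/def2-TZVP//B3LYP-D3(BJ)/def2-SVP in the gas phase, in electronic energy, between the minima at the two ends of the path. The same path also has a reaction energy of 8.5 kcal/mol at B3LYP-D3(BJ)/def2-SVP in the gas phase, in electronic energy, between the minima at the two ends of the path.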